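Two bonds are the job in `COc1ccccc1[C:3]#[C:1][CH2:4][O:5][S:7]C>>COc1ccccc1[C:3](=[C:1]=[CH2:4])[S@:7](C)=[O:5]`: C3-S7 has to be made and C4-O5 has to be broken. The starting material is an alkyne, with C3 and C1 as its two triply bonded carbons. C3 carries a benzene ring, and the ring carbon next to the point of attachment carries a methoxy group. C1 is joined to C4, a methylene carbon, and C4 holds O5. O5 is singly bonded to S7, a sulfur whose other partner is a methyl group. The five atoms C3, C1, C4, O5 and S7 make up the ring at the transition state. In the same step, C3-C1 goes from a triple to a double bond, C1-C4 rises to a double bond, and O5-S7 rises to a double bond. The product is an allene, with C1 as its middle carbon and C4 as a methylene end. C3 now bears sulfur, and S7 is a sulfoxide sulfur that bears O5 as doubly bonded oxygen.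

A card (a summary in numbers, counted over reactions of one class) of this reaction's class rests on 35 reactions that we have computed ourselves; each is, as drawn, a [2,3]-sigmatropic rearrangement of a propargylic sulfenate to an allenyl sulfoxide; they all start from a propargylic methanesulfenate with a group on the alkyne's end carbon or the carbon that bears oxygen, or a propargylic sulfenate with a group on the alkyne's end carbon and a CH2 group on sulfur. Energies are electronic energies at ωB97M-V/def2-TZVP//B3LYP-D3(BJ)/def2-SVP in the gas phase; a barrier counts from the minimum at the reactant end of the path. The barriers on the card centre on a median of 22.0 kcal/mol and, for eight of ten, stay between 15.6 kcal/mol and 23.9 kcal/mol. As an estimate for a member left out, the median of the others has a mean absolute error of 1.9 kcal/mol; for 74% of the members it lies within two kcal/mol. Left out in its turn, this reaction is given 22.1 kcal/mol. Computed for this reaction itself, the barrier is 21.7 kcal/mol. This barrier lies inside the span in which eight of ten of the card's barriers lie. The estimate stands 0.4 kcal/mol too high, which is smaller than the 1.9 kcal/mol that the card errs by on the mean. At the saddle point, for C3-S7 the card's middle eight tenths run from 2.08 Å to 2.57 Å, the card's estimate is 2.31 Å, the calculated length 2.12 Å; for C4-O5 the card's middle eight tenths run from 1.77 Å to 1.97 Å, the card's estimate is 1.93 Å, the calculated length 1.78 Å.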